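For the step `C[C@H](NCC(C)(C)C[N:7](CCC[CH2:8][Br:1])[C@@H](C)/C(=N/O)C)/C(=N/O)C>>O/N=C(\C)[C@@H]([N+:7]1(CC(C)(C)CN[C@H](/C(=N/O)C)C)CCC[CH2:8]1)C.[Br-:1]`, how high is the barrier and how long are N7-C8 and C8-Br1 at the transition state?

The forecaster thought that a neutral molecule giving a cation and an anion should be costly in the gas phase. It reasoned that only the mutual attraction of the charges and internal donors could ease that cost. As drawn, the step is a displacement of bromide by an amine of the same chain, which closes a ring. The reactant is neutral, with Br1 on C8 at the end of a four-carbon chain on N7. Two oxime groups and a secondary amine stand elsewhere in the molecule. N7-C8 forms and C8-Br1 breaks. The organic product holds a five-membered ring with a positive nitrogen in it, and bromide leaves as the anion.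

The forecaster expected the five-membered closure to be cheap, with only a few rotors frozen. It thought the chain could reach a nearly collinear approach. It reasoned that the oxime hydroxyl groups and the secondary amine hydrogen could reach the departing bromide and shelter it, which should help considerably. Against this, the forecaster judged that the branched carbon and the methylene on N7 would shield its lone pair. It also expected that some contacts within the reactant would have to be reorganized. The forecaster judged these points together to reach one expected barrier.

For the geometry, the forecaster pictured a late transition state with much of the charge on the departing bromine. It reasoned that C8-Br1 would be stretched well beyond its normal value and substantially broken. It thought the short tether would help N7-C8 to be fairly advanced.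

OrbMol v2 (a neural network potential) supplied both geometries and energies. The scale is gas-phase free energy (Grimme's treatment of low modes, 298 K, 1 atm), from the path's first minimum.

As to the height of the step, the calculation returns a 28.4 kcal/mol barrier. The blind guess of 22.0 kcal/mol for the barrier lies 6.4 kcal/mol under the calculated value. Next comes a reaction energy that comes to 7.2 kcal/mol between the path's two minima, where the products remain together as an ion pair. The path was traced from one starting conformer.

Now the geometry. Bond orders are of Wiberg's kind, from GFN2-xTB. The two changing bonds carry an N7-C8 bond order of 0.33 at the saddle point and a C8-Br1 bond order of 0.55. By these bond orders, the transition state lies earlier than the forecaster pictured. On the nitrogen side, the optimised structures have N7-C8 of length 1.51 Å at the product end of the path and N7-C8 measuring 2.06 Å at the saddle. The guess of 2.05 Å for N7-C8 is 0.01 Å shorter than the calculated value. On the bromine side, the computed structures have C8-Br1 measuring 1.95 Å at the path's reactant end and C8-Br1 measuring 2.48 Å in the transition state. The guess of 2.58 Å for C8-Br1 is 0.10 Å longer than the calculated value. The potential imitates ωB97M-V with def2-TZVPD. The reaction energy is uphill only because nothing solvates the ions in the gas phase: in a polar solvent such a ring closure runs downhill, to the ammonium salt.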